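Notes to self, starting from what sits on the reacting atoms in `c1cncc([C@H:6]2O[CH2:5][CH:2]=[CH:8]2)c1>>c1cncc(-[c:6]2o[cH:5][cH:2][cH:8]2)c1.[H][H]`. C6 is a ring carbon with four neighbours: H6, the ring oxygen, C8 and a pyridine ring, which is joined through the pyridine carbon meta to the ring nitrogen. C5 is the other ring carbon on that oxygen. It is a methylene carbon with H5, a second hydrogen and C2 on it. C2 and C8 are the two alkene carbons, each with one hydrogen. C8 stands next to C6, and C2 stands next to C5. The pyridine ring is the one substituent on the ring, and it sits on C6; C5 has only hydrogens and its ring neighbours. The ring oxygen stands directly between C5 and C6. The one stereocentre drawn is C6, and the product has none.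

The step drawn here, read from left to right, is a loss of dihydrogen from a five-membered ring (a 1,4-elimination across the ring).

The reactant is a dihydrofuran, a five-membered ring that runs oxygen, C5, C2, C8, C6 and back to oxygen, with one double bond in it. Now the bookkeeping. One bond forms: H6-H5, a new bond between a hydrogen from C6 and a hydrogen from C5. Two bonds break: H6-C6 and C5-H5. The ring skeleton is redrawn as well: C6-C8 rises to a double bond, C2-C5 rises to a double bond, and C8-C2 drops to a single bond. The drawn double bond has therefore moved out of the middle of the carbon chain, and the ring ends up with two double bonds. Nothing changes at the oxygen, which keeps both of its carbon neighbours. The pyridine ring stays on C6 and its nitrogen is untouched. C6 ends with no hydrogen, C5 keeps its second hydrogen, and C2 and C8 keep theirs. The products are a furan that carries the pyridine ring on C6, and free dihydrogen.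

Energies are electronic, at B3LYP-D3(BJ)/def2-SVP in the gas phase, counted from the minimum at the reactant end of the path; how far a bond has come means the share made of its change in Wiberg bond order between the path's two ends. 48.4 kcal/mol is the barrier, +6.2 kcal/mol the reaction energy. At the saddle point H6-H5 measures 1.07 Å (bond order 0.40), H6-C6 measures 1.52 Å (bond order 0.45) and C5-H5 measures 1.46 Å (bond order 0.49). At the saddle point the three forming and breaking bonds have come 46% of their way on the mean; its class, 128 steps computed alike, has a median of 47%, with eight of ten from 45% to 55%: this step lies at the lower edge of that span, within a point of its end. Cut in two at their median reaction energy, +10.1 kcal/mol, these steps part so: the less uphill half has its saddle points at a median of 45%, the other half at 48%: in this class the bonds have come less far at the saddle points of the less uphill steps; this step is of the less uphill half. Three classes computed alike, in the order of their median reaction energies, each with that median and with the median of how far the bonds have come at its saddle points: 65 steps of the kind a loss of carbon dioxide from a dioxazolone to an isocyanate (the Lossen type): -46.0 kcal/mol, 45%; 43 steps of the kind a 4 pi electrocyclic ring closure of a pentadienyl cation: -19.5 kcal/mol, 29%; this step's own class, 128 steps: +10.1 kcal/mol, 47%. A next step of this step's class has 8 points to allow for around the class's median: eight of ten or more of its steps keep within that; less far the less uphill that next step is.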